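Which bonds change when this sulfonyl-bearing diazo compound meets propyne, and how high is the barrier of the step?

In `O=S(=O)(c1ccccc1)[CH:5]=[N+:3]=[N-:7]`, the reacting carbon C5 bears one hydrogen and a phenylsulfonyl group, joined through sulfur, whose sulfur atom also carries two oxygens and the phenyl ring. C5 is double-bonded to N3, the central atom of the diazo unit, and N7 stands at the end of that unit. As drawn, N3 has a formal positive charge and N7 a formal negative charge. In `C[C:8]#[CH:1]`, the triple bond joins C8, which bears a methyl group, to C1, which bears a hydrogen. The reaction as drawn is `O=S(=O)(c1ccccc1)[CH:5]=[N+:3]=[N-:7].C[C:8]#[CH:1]>>C[C:8]1=[CH:1][N:7]=[N:3][C@@H:5]1S(=O)(=O)c1ccccc1`. As drawn, from left to right, this step is a 1,3-dipolar cycloaddition of a diazo compound to an alkyne.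

Two bonds form, C5-C8 and N7-C1. The sulfonyl-bearing carbon C5 thus bonds to the methyl-bearing alkyne carbon, and the diazo end N7 bonds to the alkyne carbon that bears hydrogen. C5-N3 drops to a single bond. C8-C1 drops from a triple bond to a double bond. At the saddle point the reacting atoms C5, N3, N7, C1 and C8 form a ring of five atoms.

New in `C[C:8]1=[CH:1][N:7]=[N:3][C@@H:5]1S(=O)(=O)c1ccccc1` is a five-membered ring, and the formal charges of the diazo unit are gone. C5 now bears its hydrogen and the sulfonyl group between N3 and C8, and it is drawn as a single stereocentre. C8 bears the methyl group, and C1 bears its hydrogen and is bonded to N7.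

Both barriers are electronic energies in the gas phase, counted from the separated molecules, on geometries from B3LYP-D3(BJ)/def2-SVP. The barrier of this step: 22.7 kcal/mol at B3LYP/def2-SVP; 13.1 kcal/mol at B3LYP-D3(BJ)/def2-SVP; the move, -9.6 kcal/mol. For that change the class's median is -7.9 kcal/mol over 226 steps computed alike; eight of ten lie between -9.7 kcal/mol and -6.2 kcal/mol; this step lies inside that span. A next step of this class computed alike: its barrier at B3LYP/def2-SVP plus the class's median, give or take 1.8 kcal/mol, is what to expect at B3LYP-D3(BJ)/def2-SVP: it held in eight of ten or more of these steps. Held against this step: the sum, 14.8 kcal/mol, lies 1.7 kcal/mol from the barrier at B3LYP-D3(BJ)/def2-SVP, 13.1 kcal/mol: inside the allowance.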